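The tert-butyl member: `CC(C)(C)[C:9]#[N+:8][S-:6].CS[CH:4]=[CH2:7]>>CS[C@@H:4]1[C:9](C(C)(C)C)=[N:8][S:6][CH2:7]1`. The hydrogen member: `[CH:9]#[N+:8][S-:6].CS[CH:4]=[CH2:7]>>CS[C@H:4]1[CH:9]=[N:8][S:6][CH2:7]1`.

One class holds both reactions shown: taken from left to right as drawn, either one is a 1,3-dipolar cycloaddition of a nitrile sulfide to an alkene.

Both reactions have on their left-hand side the same alkene, whose C4 carries a methylthio group and whose C7 is a methylene end. Its partner in each case is a nitrile sulfide, the chain C9, N8, S6, drawn with a triple bond between C9 and N8, a positive formal charge on N8 and a negative one on S6. The right-hand side of each reaction is a single uncharged molecule with a five-membered ring. The ring atoms are C4, C9, N8, S6 and C7. Two bonds form, C9-C4 and S6-C7. C4-C7 drops to a single bond. C9-N8 is drawn double on the right-hand side, and the formal charges on N8 and S6 are gone. The one group that is changed is the substituent on C9: a tert-butyl group in the tert-butyl member, a hydrogen atom in the hydrogen member. On the left-hand side that group stands on C9, an atom whose bonds change, with N8 as its only other neighbour. On the right-hand side it stands on that same atom, now a ring carbon bonded to N8 and C4.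

Structures are not part of the comparison: reactants and products are those of B3LYP-D3(BJ)/def2-SVP, and so are the harmonic frequencies; lower means more negative or less positive, and a lower member is named only where the two differ by more than 1.0 kcal/mol; both reaction energies are defined alike: the difference between the separate, relaxed molecules of the two sides, with the left-hand side subtracted; the four reaction energies are computed at B3LYP-D3(BJ)/def2-SVP for the gas phase; each free energy is that of ideal gases at 1 atm and 298.15 K; where two molecules become one, the free motion of two is traded for vibration in one, and the entropy so lost puts the reaction energy in free energy above the electronic one. Taken in electronic energy, the reaction energy is -43.3 kcal/mol in the tert-butyl member's case and -46.0 kcal/mol in the hydrogen member's; the hydrogen member's reaction energy is the lower of the two, by 2.7 kcal/mol. The tert-butyl member has a reaction energy of -25.6 kcal/mol in free energy, the hydrogen member one of -29.7 kcal/mol; the two differ by 4.1 kcal/mol, with the hydrogen member the lower. The difference, the hydrogen member's reaction energy less the tert-butyl member's, is what a formal exchange would cost or give: the hydrogen member's reaction forwards together with the tert-butyl member's backwards. From electronic energy to free energy, +17.7 kcal/mol is the shift of the tert-butyl member's reaction energy and +16.3 kcal/mol that of the hydrogen member's; with its sign, the difference is -2.7 kcal/mol before and -4.1 kcal/mol after the change, 1.4 kcal/mol apart. Within the class (1,131 counted pairs from 621 reactions), the median shift of a reaction energy is 17.4 kcal/mol in size, the median change of a difference 0.7 kcal/mol; eight in ten differences change by 1.4 kcal/mol or less; for the 879 pairs that can be ranked in electronic energy, the ranking in free energy is the same in 802, reversed in none and too close to call in 77; that count includes this pair. On a further pair from this class, take the difference in free energy to be its value in electronic energy: within 1.4 kcal/mol of that value eight times out of ten; of the 879 ranked pairs the ranking survives in 802; for a single reaction energy the median shift is 17.4 kcal/mol, two times the difference's 0.7 kcal/mol or more; the counts compare one setting with the other and give no verdict on the harmonic treatment. The rule, applied to this pair, misses by 1.4 kcal/mol, within the 1.4 kcal/mol allowed; and the hydrogen member keeps the lower reaction energy from electronic energy to free energy.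

How often such an estimate holds was counted on some computed cases of the class; for further cases it may hold less often.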